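`OCC[CH:6]1[CH2:4][O:8][CH2:5]1`

Let us start with the four-membered ring on the board: C6, C4, O8, C5 and back to C6. C6 carries a two-carbon chain that ends in a hydroxyl group. C4 and C5 are methylene carbons, and O8 bridges those two. The reaction we want to follow is `OCC[CH:6]1[CH2:4][O:8][CH2:5]1>>[O:8]=[CH2:4].OCC[CH:6]=[CH2:5]`.

Let us read the two sides against each other. On the right stands formaldehyde, which holds C4 and O8, and beside it an alkene with C6 and C5 at its double bond, the hydroxyl chain still sitting on C6. So the ring comes apart across two opposite edges: C6-C4 breaks and O8-C5 breaks. The two remaining edges stay joined: C6-C5 rises to a double bond, and C4-O8 rises to a double bond. All four bonds of the ring are on our list, and nothing outside the ring is.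

Three questions stand open for us. Where along the path does the transition state lie? How high is the climb to it? And do the bonds change together or one after the other?

We need our terms on the board before any numbers go up. Unless something else is named, an energy here is an electronic energy at B3LYP-D3(BJ)/def2-SVP in the gas phase, and a barrier is counted from the minimum at the reactant end of the path. Bond orders are Wiberg bond orders in the IAO basis and charges are IAO charges.

Now we walk along the path from the reactant end, with our eyes on the two edges that must break. Here is where those atoms stand at our opening point: 6% into the stretch of the path in which the bonds change, the electronic energy at B3LYP-D3(BJ)/def2-SVP in the gas phase stands at 27.6 kcal/mol above the minimum at the reactant end of the path; C6-C4 is 1.61 Å long (bond order 0.97), O8-C5 is 1.81 Å long (0.86).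

Next we go to the top of the climb and look at the same two edges there. The transition state comes at 52% of the stretch of the path in which the bonds change, and judged by how far the bond changes have come, the transition state is central. The four ring atoms at that spot give us this: 52% into the stretch of the path in which the bonds change, the electronic energy at B3LYP-D3(BJ)/def2-SVP in the gas phase stands at 67.3 kcal/mol above the minimum at the reactant end of the path; C6-C4 is 1.90 Å long (bond order 0.50), O8-C5 is 2.14 Å long (0.34).

How high is that? The climb comes out as a 67.3 kcal/mol barrier in electronic energy above the minimum at the reactant end of the path at B3LYP-D3(BJ)/def2-SVP in the gas phase. Beside it stands a 69.3 kcal/mol barrier in electronic energy above the minimum at the reactant end of the path at ωB97M-V/def2-TZVP//B3LYP-D3(BJ)/def2-SVP in the gas phase.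

That leaves the question of timing, so we turn from the heights back to the two breaking edges and ask where each one passes the midpoint of its own change. C6-C4 reaches half of its change at 52% of the stretch of the path in which the bonds change, and O8-C5 reaches half of its change at 47% of that stretch. As for the profile of the energy, the path runs in one stage.

What is left to look at is the far side of the saddle point, where we ask how wide the two gaps in the ring now stand. We follow the same two edges out to this point: 97% into the stretch of the path in which the bonds change, the electronic energy at B3LYP-D3(BJ)/def2-SVP in the gas phase stands at 38.7 kcal/mol above the minimum at the reactant end of the path; C6-C4 is 2.26 Å long (bond order 0.08), O8-C5 is 2.42 Å long (0.04). The point at 97% of that stretch is not the path's end: its energy stands 28.8 kcal/mol above the minimum at the product end of the path. The calculation gives a 9.9 kcal/mol reaction energy in electronic energy between the minima at the two ends of the path at B3LYP-D3(BJ)/def2-SVP in the gas phase.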